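`[H]/N=[C:4](/C)[CH2:3][NH:2][NH2:6]`

The bonds C4-H6, C3-C4 and N6-H6: which are made and which are broken in `[H]/N=[C:4](/C)[CH2:3][NH:2][NH2:6]>>[H]/[N:6]=[NH+:2]/[CH2-:3].[H]/N=[CH:4]/C`?

The class of this step gathers steps that start from one molecule, drawn from a public data set and recomputed alike, in each of which, as here, a carbon-hydrogen bond forms, a carbon-carbon bond breaks, a hydrogen-nitrogen bond breaks and a nitrogen-nitrogen single bond becomes a double bond. Of a structure only the changing bonds, and which of them have an atom in common, decide on membership; 10 non-hydrogen atoms is the largest member's size.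

Let us take it from the reactant, `[H]/N=[C:4](/C)[CH2:3][NH:2][NH2:6]`, an open chain. C4 is an imine carbon: it carries a methyl group, a double bond to a nitrogen bearing one hydrogen, and a single bond to the methylene carbon C3. C3 is bonded to N2, which bears one hydrogen, and N2 is bonded to the terminal nitrogen N6, which bears two hydrogens, one of them H6. The hydrogen H6 passes from nitrogen to carbon: the N6-H6 bond breaks and the C4-H6 bond forms. In the same step C3-C4 breaks, so the chain comes apart into two molecules. At the saddle point the reacting atoms H6, N6, N2, C3 and C4 form a ring of five atoms. In one product, `[H]/N=[CH:4]/C`, C4 now bears the former H6 in place of C3. In the other, `[H]/[N:6]=[NH+:2]/[CH2-:3]`, N2-N6 is a new double bond, N6 now bears one hydrogen, N2 has a formal positive charge, and C3, a methylene end, has a formal negative charge.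

Electronic energies in the gas phase, barriers from the minimum at the reactant end of the path; both levels on geometries from B3LYP-D3(BJ)/def2-SVP. Between B3LYP/def2-SVP and B3LYP-D3(BJ)/def2-SVP this step's barrier moves by -0.5 kcal/mol: from 62.6 kcal/mol to 62.1 kcal/mol. Eight of ten of the 57 steps of its class computed alike show a move between -0.9 kcal/mol and +0.3 kcal/mol, with a median of -0.4 kcal/mol: this step lies inside that span. The class's median move is small, -0.4 kcal/mol, so it is the allowance that counts; the barrier at B3LYP-D3(BJ)/def2-SVP of a next step computed alike is estimated by its barrier at B3LYP/def2-SVP with the class's median added, give or take 0.7 kcal/mol: it held in eight of ten or more of these steps. This step itself: 62.6 kcal/mol at B3LYP/def2-SVP against 62.1 kcal/mol at B3LYP-D3(BJ)/def2-SVP, 0.5 kcal/mol apart; with the median added 62.2 kcal/mol, 0.1 kcal/mol apart: within the allowance. This step belongs to the 57 steps counted. On the same geometries the more reliable ωB97M-V/def2-TZVP gives this step a barrier of 70.2 kcal/mol.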